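At the reactant end of the path every bond still stands as drawn on the left of this reaction: `COC[C@@H]1[C@H](C(=O)OC)[C@@H:4]2[N:3]=[N:7][C@@:1]1(C)[N:6]=[N:8]2>>COC[C@@H]1[C@H](C(=O)OC)[CH:4]=[N:3][N:7]=[C:1]1C.[N:8]#[N:6]`. The step drawn here, read from left to right, is a retro-Diels-Alder loss of dinitrogen from the bicyclic adduct of an azine and an alkene.

The reactant `COC[C@@H]1[C@H](C(=O)OC)[C@H:4]2[N:8]=[N:6][C@:1]1(C)[N:7]=[N:3]2` is a bicycle with two bridgehead carbons, C1 and C4, joined by three bridges of two atoms each. Any two of these bridges close a six-membered ring. One bridge is N3-N7, drawn as a nitrogen-nitrogen double bond, with N3 bonded to C4 and N7 bonded to C1. The second is N6-N8, also drawn as a nitrogen-nitrogen double bond, with N8 bonded to C4 and N6 bonded to C1. The third consists of two saturated carbons, bonded to each other, each with one hydrogen.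

The two bridgeheads differ as drawn. C1 carries a methyl group and no hydrogen, and its carbon neighbour in the third bridge bears a methoxymethyl group, a methylene linked through oxygen to a methyl. C4 carries one hydrogen, and its carbon neighbour in the third bridge bears a methyl ester group, attached through the carbonyl carbon. Neither the methoxymethyl group nor the ester group stands directly on C1 or C4: each sits on the adjacent carbon.

Two bonds break in this step: C1-N6 and N8-C4. These are the two bonds that tie the N6-N8 bridge to the bicycle. With both of them gone, N6 and N8 leave as dinitrogen `[N:8]#[N:6]`, and N6-N8, a double bond in the reactant, is a triple bond in that product.

The other product is `COC[C@H]1[C:1](C)=[N:7][N:3]=[CH:4][C@H]1C(=O)OC`, a single six-membered ring made up of C1, N7, N3, C4 and the two carbons of the third bridge. Within it, C1-N7 rises to a double bond, C4-N3 rises to a double bond, and N3-N7 drops to a single bond. No new connection between atoms appears anywhere in the step: apart from the two bonds that break, each change is a change of order between atoms already bonded in the reactant. The methyl group stays on C1, now a carbon of a carbon-nitrogen double bond, and the hydrogen stays on C4, likewise. The methoxymethyl and ester groups stay on their saturated ring carbons.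

How far a bond has come means the share that it has made of its change in Wiberg bond order between the path's two ends; energies are electronic, at B3LYP-D3(BJ)/def2-SVP, in the gas phase, counted from the minimum at the reactant end of the path. 9.3 kcal/mol up to the saddle point, -38.4 kcal/mol from end to end of the path. The saddle point in numbers: C1-N6 1.82 Å (bond order 0.55) and N8-C4 1.81 Å (bond order 0.57). 42%: so far, on the mean, the two breaking bonds have come at the saddle point; over 376 steps of the class, computed alike, the median is 39%, and the middle eight tenths run from 36% to 42%: this step lies at the upper edge of that span, within a point of its end. Of these steps the half with a reaction energy of -35.3 kcal/mol or under has its saddle points at a median of 38%, the other half at 39%: within a point of each other: in this class the two halves do not part; this step is of the more downhill half. Three classes computed alike, in the order of their median reaction energies, each with that median and with the median of how far the bonds have come at its saddle points: this step's own class, 376 steps: -35.3 kcal/mol, 39%; 221 steps of the kind a [3,3]-sigmatropic rearrangement of an allylic imidate to an amide (the Overman type): -20.4 kcal/mol, 44%; 51 steps of the kind a ring opening of an aziridine to an azomethine ylide: -1.2 kcal/mol, 58%. Eight of ten or more of the steps of this step's class keep within 3 points of its median; allow for as much on a next step of the class. At the more reliable ωB97M-V/def2-TZVP the median reaction energy for the ring opening of an aziridine to an azomethine ylide would be about +7 kcal/mol in place of -1.2 kcal/mol, so over half of the steps counted for it are uphill, not downhill.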